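`C[Si](C)(C)/[CH:3]=[CH:2]/[CH2:6][SiH3:7]`

How high is the saddle point when Si7 has to leave C6 and reach C3?

The step as drawn: `C[Si](C)(C)/[CH:3]=[CH:2]/[CH2:6][SiH3:7]>>C[Si](C)(C)[C@@H:3]([CH:2]=[CH2:6])[SiH3:7]`. As drawn, from left to right, this step is a 1,3-silyl shift of an allylsilane.

Reading the drawing: in the reactant Si7 sits on the methylene carbon C6, and the trimethylsilyl group sits on C3, at the far end of the C2-C3 double bond. In the product C3 carries both silicon groups and C6 is a bare methylene end. So Si7-C3 forms and Si7-C6 breaks. C6-C2 rises to a double bond, and C2-C3 drops to a single bond.

Open questions: how long are the two silicon-carbon contacts at the saddle point, how far has each changed, and which carbon takes up electrons on the way?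

Lengths need a scale, and the two ends of the path supply it, with an Si7-C6 distance of 1.90 Å at the reactant end of the path and an Si7-C3 distance of 1.90 Å at the product end of the path. The optimised saddle point has lengths of 2.35 Å for Si7-C3 and 2.34 Å for Si7-C6 at the transition state.

For the progress of each bond, a note on conventions: charges are IAO charges and bond orders are Wiberg bond orders in the IAO basis, at B3LYP-D3(BJ)/def2-SVP. The saddle point has Si7-C3 with a bond order of 0.26 at the transition state and Si7-C6 with a bond order of 0.26. Si7-C3 stands at 26% of its change in bond order, while Si7-C6 stands at 74% of its change in bond order. Si7-C6 is further along than Si7-C3 at the transition state.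

And the carbon-carbon bonds between the two ends? There the calculation has C6-C2 with a bond order of 1.31 at the transition state and C2-C3 with a bond order of 1.27.

Where does this structure lie between reactant and product? On average the two forming and breaking bonds stand at 50% of their change in bond order, and this is a central transition state. Along the path the bonds change in one stage.

Now the charges. The reactant has Si7 with a charge of 0.64 e at the reactant end of the path, C6 with a charge of -0.51 e and C3 with a charge of -0.45 e. The saddle point has Si7 with a charge of 0.74 e at the transition state, C6 with a charge of -0.43 e and C3 with a charge of -0.58 e.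

Now the height, the opening question. For the energies, what follows is electronic energy at ωB97M-V/def2-TZVP on geometries from B3LYP-D3(BJ)/def2-SVP in the gas phase wherever nothing else is named, with each barrier counted from the minimum at the reactant end of the path. Keeping the structures of the saddle point and of the minima on both sides as B3LYP-D3(BJ)/def2-SVP gave them, the barrier in electronic energy above the minimum at the reactant end of the path in the gas phase is 48.1 kcal/mol at B3LYP-D3(BJ)/def2-SVP, 50.6 kcal/mol at B3LYP/6-31G(d), 44.5 kcal/mol at M06-2X/def2-TZVP, 46.9 kcal/mol at ωB97X-D/def2-TZVP and 46.1 kcal/mol at ωB97M-V/def2-TZVP.

Does a polar continuum change the picture? Going from the gas phase to the SMD (solvation model based on density) continuum model of acetonitrile at B3LYP-D3(BJ)/def2-SVP, in electronic energy, moves the barrier, counted from the reactant at its lowest located minimum, by 0.3 kcal/mol, which counts as about the same.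

Where does the step end? The calculation places it at a reaction energy of -0.8 kcal/mol in electronic energy between the minima at the two ends of the path at ωB97M-V/def2-TZVP//B3LYP-D3(BJ)/def2-SVP in the gas phase.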